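In `[S-:7][N+:8]#[C:5]c1ccccc1` a phenyl ring sits on C5, C5 is triple-bonded to N8, and N8 carries the terminal S7, which bears a formal negative charge. In `C/[CH:6]=[CH:3]/OC(F)(F)F` the double bond joins C6, which carries a methyl group, to C3, which carries a trifluoromethoxy group through its oxygen. The reaction as drawn is `c1ccc([C:5]#[N+:8][S-:7])cc1.C/[CH:6]=[CH:3]/OC(F)(F)F>>C[C@H:6]1[C:5](c2ccccc2)=[N:8][S:7][C@@H:3]1OC(F)(F)F`. C5-C6 forms, S7-C3 forms, C5-N8 drops to a double bond, and C6-C3 drops to a single bond. The product holds a five-membered ring with nitrogen and sulfur side by side, and the phenyl, methyl and trifluoromethoxy groups all stay on that ring. As drawn, from left to right, this step is a 1,3-dipolar cycloaddition of a nitrile sulfide to an alkene.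

From the structures one would expect a high-energy, poorly stabilized dipole to be intrinsically reactive. The forecaster reasoned that the trifluoromethyl group would drain the donor strength of the oxygen. It thought that the alkene would then be only mildly activated. The forecaster argued that trading two pi bonds for two sigma bonds should release energy, all the more with one pi bond coming from an unstable dipole. The forecaster judged that the relatively weak carbon-sulfur bond would temper that release.

What follows is electronic energy at ωB97M-V/def2-TZVP on geometries from B3LYP-D3(BJ)/def2-SVP in the gas phase, with each barrier counted from the separated molecules, wherever nothing else is named. The calculation assigns the saddle point a barrier of 11.8 kcal/mol at ωB97M-V/def2-TZVP//B3LYP-D3(BJ)/def2-SVP in the gas phase, in electronic energy, above the separated molecules. The blind forecast of 11.0 kcal/mol for the barrier in electronic energy above the separated molecules at ωB97M-V/def2-TZVP//B3LYP-D3(BJ)/def2-SVP in the gas phase came out 0.8 kcal/mol too low, which counts as a hit.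

The minimum at the reactant end of the path is a starting point of its own. The same saddle point then stands at a barrier of 18.2 kcal/mol at ωB97M-V/def2-TZVP//B3LYP-D3(BJ)/def2-SVP in the gas phase, in electronic energy, above the complex of the two partners. Counted from the complex of the two partners the barrier in electronic energy at B3LYP-D3(BJ)/def2-SVP in the gas phase is 8.6 kcal/mol higher than counted from the separated molecules. The depth of the complex is no sharp number here: in a double-zeta basis close partners borrow each other's basis functions, and that lowers both the complex and the transition state by a few kcal/mol against the separated molecules.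

The next question is what the choice of functional and basis does to one fixed set of structures. Keeping the structures of the saddle point and of the minima on both sides as B3LYP-D3(BJ)/def2-SVP gave them, the barrier in electronic energy above the separated molecules in the gas phase is 6.4 kcal/mol at B3LYP-D3(BJ)/def2-SVP, 6.0 kcal/mol at PBE0-D3(BJ)/def2-SVP, 12.7 kcal/mol at ωB97X-D/6-311+G(d,p), 14.5 kcal/mol at ωB97X-D/def2-TZVP and 11.8 kcal/mol at ωB97M-V/def2-TZVP. Set against the level of the geometry, from B3LYP-D3(BJ)/def2-SVP to PBE0-D3(BJ)/def2-SVP//B3LYP-D3(BJ)/def2-SVP the barrier, counted from the separated molecules, moves by 0.4 kcal/mol: the two values count as about the same; both barriers are in electronic energy in the gas phase. From B3LYP-D3(BJ)/def2-SVP to ωB97X-D/6-311+G(d,p)//B3LYP-D3(BJ)/def2-SVP the barrier, counted from the separated molecules, rises by 6.3 kcal/mol; both barriers are in electronic energy in the gas phase, and from B3LYP-D3(BJ)/def2-SVP to ωB97X-D/def2-TZVP//B3LYP-D3(BJ)/def2-SVP the barrier, counted from the separated molecules, rises by 8.1 kcal/mol; both barriers are in electronic energy in the gas phase.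

The path ends in the ring. The two minima lie apart by a reaction energy of -32.8 kcal/mol at B3LYP-D3(BJ)/def2-SVP in the gas phase, in electronic energy, between the minima at the two ends of the path. The same ends show a reaction energy of -42.7 kcal/mol at ωB97M-V/def2-TZVP//B3LYP-D3(BJ)/def2-SVP in the gas phase, in electronic energy, between the minima at the two ends of the path. The step has a reaction energy of -52.1 kcal/mol at ωB97M-V/def2-TZVP//B3LYP-D3(BJ)/def2-SVP in the gas phase, in electronic energy, between the separate, relaxed molecules of the two sides. The blind forecast of -40.0 kcal/mol for the reaction energy in electronic energy between the separate, relaxed molecules of the two sides at ωB97M-V/def2-TZVP//B3LYP-D3(BJ)/def2-SVP in the gas phase came out 12.1 kcal/mol too high.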